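In `C[C:8]1(C)[CH:4]=[CH:1][C:5](c2ccncc2)=[CH:6][S:3]1>>C[C:8](C)=[CH:4]/[CH:1]=[C:5](/c1ccncc1)[CH:6]=[S:3]`, two methyl groups sit on C8, the saturated ring carbon, and C8 is bonded to S3 and to C4. C5 carries a pyridine ring, joined through the carbon opposite its nitrogen. Its neighbour C6 carries one hydrogen and is the other carbon bonded to S3. The ring of the reactant has six atoms, sulfur among them.

Which bonds have to change to reach the right-hand structure? S3-C8 breaks. S3-C6, C8-C4 and C1-C5 each rise to a double bond, and C4-C1 and C5-C6 each drop to a single bond. The step drawn here, read from left to right, is a six-electron ring opening of a 2H-thiopyran, in which the bond from sulfur to the saturated ring carbon breaks, to an open-chain thiocarbonyl compound with a cis middle double bond.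

How high is the saddle point of this ring opening, and where does the open chain lie relative to the ring? The saddle point and the minima on both sides were optimised at B3LYP-D3(BJ)/def2-SVP in gas phase, and each other level named below is a single point on these structures. Barriers are counted from the reactant at its lowest located minimum; unless something else is named they are given in electronic energy, in the gas phase, at B3LYP-D3(BJ)/def2-SVP. For this ring opening the calculation finds a 23.7 kcal/mol barrier in electronic energy above the reactant at its lowest located minimum at B3LYP-D3(BJ)/def2-SVP in the gas phase. The open chain comes with a reaction energy of 13.8 kcal/mol in electronic energy between the reactant and the product, each at its lowest located minimum at B3LYP-D3(BJ)/def2-SVP in the gas phase.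

What do these two numbers become when the functional stays and the basis set changes, at B3LYP-D3(BJ)/def2-TZVP? The computed step has a 24.1 kcal/mol barrier in electronic energy above the reactant at its lowest located minimum at B3LYP-D3(BJ)/def2-TZVP//B3LYP-D3(BJ)/def2-SVP in the gas phase. For the open chain there is a reaction energy of 13.3 kcal/mol in electronic energy between the reactant and the product, each at its lowest located minimum at B3LYP-D3(BJ)/def2-TZVP//B3LYP-D3(BJ)/def2-SVP in the gas phase. With B3LYP-D3(BJ)/def2-SVP as the reference, B3LYP-D3(BJ)/def2-TZVP//B3LYP-D3(BJ)/def2-SVP moves the barrier, counted from the reactant at its lowest located minimum, by no more than 0.4 kcal/mol, which counts as about the same, in electronic energy in the gas phase.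

And with PBE0-D3(BJ)/def2-TZVP, what are the two numbers? This single point yields a 28.8 kcal/mol barrier in electronic energy above the reactant at its lowest located minimum at PBE0-D3(BJ)/def2-TZVP//B3LYP-D3(BJ)/def2-SVP in the gas phase. The open chain now comes with a reaction energy of 18.7 kcal/mol in electronic energy between the reactant and the product, each at its lowest located minimum at PBE0-D3(BJ)/def2-TZVP//B3LYP-D3(BJ)/def2-SVP in the gas phase. With B3LYP-D3(BJ)/def2-SVP as the reference, PBE0-D3(BJ)/def2-TZVP//B3LYP-D3(BJ)/def2-SVP gives a barrier, counted from the reactant at its lowest located minimum, that is 5.1 kcal/mol higher, in electronic energy in the gas phase.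

Three levels remain, one functional on three basis sets: M06-2X/6-31G(d), M06-2X/6-311+G(d,p) and M06-2X/def2-TZVP. What does each give, taken in that order?

The ring opening has a 29.8 kcal/mol barrier in electronic energy above the reactant at its lowest located minimum at M06-2X/6-31G(d)//B3LYP-D3(BJ)/def2-SVP in the gas phase. Beside it stands a reaction energy of 17.8 kcal/mol in electronic energy between the reactant and the product, each at its lowest located minimum at M06-2X/6-31G(d)//B3LYP-D3(BJ)/def2-SVP in the gas phase. With B3LYP-D3(BJ)/def2-SVP as the reference, M06-2X/6-31G(d)//B3LYP-D3(BJ)/def2-SVP gives a barrier, counted from the reactant at its lowest located minimum, that is 6.1 kcal/mol higher, in electronic energy in the gas phase.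

The next basis set brings a 29.5 kcal/mol barrier in electronic energy above the reactant at its lowest located minimum at M06-2X/6-311+G(d,p)//B3LYP-D3(BJ)/def2-SVP in the gas phase. The open chain comes with a reaction energy of 18.1 kcal/mol in electronic energy between the reactant and the product, each at its lowest located minimum at M06-2X/6-311+G(d,p)//B3LYP-D3(BJ)/def2-SVP in the gas phase. With B3LYP-D3(BJ)/def2-SVP as the reference, M06-2X/6-311+G(d,p)//B3LYP-D3(BJ)/def2-SVP gives a barrier, counted from the reactant at its lowest located minimum, that is 5.8 kcal/mol higher, in electronic energy in the gas phase.

The remaining basis set brings a 30.6 kcal/mol barrier in electronic energy above the reactant at its lowest located minimum at M06-2X/def2-TZVP//B3LYP-D3(BJ)/def2-SVP in the gas phase. For the open chain the calculation has a reaction energy of 18.3 kcal/mol in electronic energy between the reactant and the product, each at its lowest located minimum at M06-2X/def2-TZVP//B3LYP-D3(BJ)/def2-SVP in the gas phase. With B3LYP-D3(BJ)/def2-SVP as the reference, M06-2X/def2-TZVP//B3LYP-D3(BJ)/def2-SVP gives a barrier, counted from the reactant at its lowest located minimum, that is 6.9 kcal/mol higher, in electronic energy in the gas phase.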